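For the step `[CH2:1](CCC[N:4]([C@H]1[C@@H](N=CN1C)[N+](=O)[O-])CCN1CCNC1=O)[Br:6]>>N1[C@H]([C@@H](N(C=1)C)[N+:4]1([CH2:1]CCC1)CCN1C(NCC1)=O)[N+](=O)[O-].[Br-:6]`, what is the barrier, and how long are the two changing bonds at the saddle point?

The forecaster could see the structures, the bonds that change and the setting of the calculation, and it could see no number. The step is a displacement of bromide by an amine of the same chain, which closes a ring. N4-C1 forms and C1-Br6 breaks. The product is a cation with a new five-membered ring, and bromide leaves beside it.

The forecaster reasoned that charge would separate in this step with nothing around to ease it, which should push the barrier up. The forecaster thought that bromide as a good leaving group and an easy ring closure should lower the barrier. The forecaster argued that the ring nitrogen and the nitro group near N4 would weaken its lone pair, and that this should raise the barrier. The forecaster concluded that its estimate should come from a balance of these factors. The forecaster reasoned that charge separation would need strong stretching of C1-Br6 before the ions could attract each other. It expected N4-C1 to be fairly short at a late transition state constrained by the small ring.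

Geometries and energies stem from OrbMol v2, which is a neural network potential. Counting starts at the minimum on the reactant side, in gas-phase electronic energy, if nothing else is said. For the ring closure the calculation yields a 27.3 kcal/mol barrier, and the blind guess of 26.0 kcal/mol for the barrier was 1.3 kcal/mol too low. The energy balance of the step comes out as an 11.7 kcal/mol reaction energy between the minima at either end, with the products together as an ion pair. The path began from a single starting conformer.

Now the two changing bonds. The Wiberg bond orders were computed with GFN2-xTB. The saddle point carries a bond order of 0.34 for N4-C1 in the transition state and a bond order of 0.52 for C1-Br6.

For the nitrogen side, the reference is N4-C1 measuring 1.53 Å in the path's last minimum. Against this stands N4-C1 measuring 2.03 Å at the transition state, and the guess of 2.05 Å for N4-C1 was 0.02 Å too long. For the bromine side, the optimised reactant has C1-Br6 at 1.95 Å at the path's reactant end. Beside it stands C1-Br6 measuring 2.57 Å at the transition state, and the guess of 2.60 Å for C1-Br6 proved 0.03 Å too long. The potential was trained to match ωB97M-V/def2-TZVPD. The reaction energy is uphill only because nothing solvates the ions in the gas phase: in a polar solvent such a ring closure runs downhill, to the ammonium salt.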